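`FC(F)(F)[C:3]#[N+:6][S-:8].C[C:5](C)=[CH:9]CC#N`

The bonds to track, by atom label, are C3-C9, S8-C5, C3-N6 and C9-C5 in `FC(F)(F)[C:3]#[N+:6][S-:8].C[C:5](C)=[CH:9]CC#N>>C[C:5]1(C)[S:8][N:6]=[C:3](C(F)(F)F)[C@@H:9]1CC#N`. The step drawn here, read from left to right, is a 1,3-dipolar cycloaddition of a nitrile sulfide to an alkene.

Note to self, left side: the nitrile sulfide `FC(F)(F)[C:3]#[N+:6][S-:8]` runs through C3, N6 and S8, with a triple bond C3-N6, a formal plus on N6 and a formal minus on S8. C3 also bears the trifluoromethyl group. The alkene `C[C:5](C)=[CH:9]CC#N` has its double bond at C9-C5. C5 carries two methyl groups, and C9 carries one hydrogen and a cyanomethyl group.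

Right side: the product `C[C:5]1(C)[S:8][N:6]=[C:3](C(F)(F)F)[C@@H:9]1CC#N` is one neutral molecule with a five-membered ring holding one sulfur and one nitrogen. C3-C9 is a new bond, from the carbon with the trifluoromethyl group to the carbon with the cyanomethyl group. S8-C5 is the other new bond, from the sulfur end to the carbon with the two methyl groups. C9-C5 drops to a single bond. C3-N6, triple on the left, is drawn as a double bond on the right. Nothing breaks outright: each pair of atoms bonded on the left is still bonded on the right. The formal charges on N6 and S8 are gone from the drawing. In the product, C9 is drawn as a stereocentre of one given configuration.

A reaction energy here is the product side's energy less the reactant side's, taken between the separate, relaxed molecules of the two sides; the class is one in which two molecules become one; energies, geometries and harmonic frequencies alike come from B3LYP-D3(BJ)/def2-SVP, gas phase; 298.15 K, every species an ideal gas at 1 atm. This step's reaction energy is -53.5 kcal/mol in electronic energy and -33.5 kcal/mol in free energy: a correction of +20.0 kcal/mol. The entropy term alone comes to +17.4 kcal/mol: the product is one molecule where two moved and turned freely, and that motion is now vibration; the remaining +2.6 kcal/mol of the correction comes from zero-point energy and thermal enthalpy. Over all 22,021 computed steps in which two molecules become one, whatever their class, none larger than 28 non-hydrogen atoms, +18.1 kcal/mol is the median correction, and from +16.1 kcal/mol to +19.7 kcal/mol lie four in five; where no class is known, add 18.1 kcal/mol to the electronic reaction energy and keep a margin of 2.0 kcal/mol. The margin is too narrow for some kinds of joining, though, whose correction is only about 15 kcal/mol. For the 792 steps counted in this class alone the correction has a median of +17.5 kcal/mol and spans +16.2 kcal/mol to +18.8 kcal/mol in four cases of five; this step's own correction lies over that range. The class's rule gives a further step's reaction energy in free energy as its electronic reaction energy plus 17.5 kcal/mol, give or take 1.3 kcal/mol (how far that range reaches from its median); the margins told here describe the correction's spread, not the reaction energy's accuracy. For this step the coarser estimate is -35.4 kcal/mol, the computed value -33.5 kcal/mol: 1.9 kcal/mol away, inside the coarser rule's margin of 2.0 kcal/mol. The class's rule on this step: -53.5 kcal/mol plus 17.5 kcal/mol gives -36.0 kcal/mol, 2.5 kcal/mol from the computed -33.5 kcal/mol, outside the class's margin of 1.3 kcal/mol; of the two the rule by the count of molecules lands nearer. With the geometries unchanged, a better level, ωB97M-V/def2-TZVP, gives this step an electronic reaction energy of -61.5 kcal/mol.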